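Read off the drawing first. `O=[C:5]=[CH:8]Br` and `O=[C:5]=[CH:8]F` are both ketenes: C5 is the central carbon with the oxygen on it, C8 is the end carbon with one hydrogen and one halogen. Both meet the same aldehyde, `[O:3]=[CH:7]C(F)F`, whose carbon C7 carries a difluoromethyl group and whose oxygen is O3. Two bonds form, C8-C7 and C5-O3. C8-C5 and C7-O3 each drop to a single bond. The products, `O=[C:5]1[O:3][C@H:7](C(F)F)[C@H:8]1Br` and `O=[C:5]1[O:3][C@H:7](C(F)F)[C@H:8]1F`, are four-membered rings. So the one change, bromine in the bromo member and fluorine in the fluoro member, sits directly on an atom that gains a bond, and right next to C5, the other ketene carbon.

From the structures the forecaster reasoned that O3 would attack C5, with negative charge gathering on C8. Fluorine was expected to feed its lone pair into the double bond, and that would reduce the appetite of the ketene for the incoming oxygen. Bromine should spread the charge on C8, and it should leave C5 more exposed. The forecaster concluded that the bromo member would have the lower barrier, and it guessed a size for the gap.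

What follows is electronic energy at ωB97M-V/def2-TZVP on geometries from B3LYP-D3(BJ)/def2-SVP in the gas phase wherever nothing else is named, with each barrier counted from the separated molecules. The blind forecast that the bromo member would have the lower barrier does not hold: the barrier in electronic energy above the separated molecules at ωB97M-V/def2-TZVP//B3LYP-D3(BJ)/def2-SVP in the gas phase for the bromo member, 17.3 kcal/mol, is higher than that for the fluoro member, 11.3 kcal/mol. As to the size of the gap, the blind forecast of 2.0 kcal/mol for the gap by which the bromo member would lie below the other, both barriers taken in electronic energy above the separated molecules at ωB97M-V/def2-TZVP//B3LYP-D3(BJ)/def2-SVP in the gas phase, came out 8.0 kcal/mol too large. Side by side in the calculation, the barrier in electronic energy above the separated molecules at ωB97M-V/def2-TZVP//B3LYP-D3(BJ)/def2-SVP in the gas phase of the bromo member lies 6.0 kcal/mol above that of the fluoro member. A second pair of barriers sits beside these: the barrier in electronic energy above the separated molecules at B3LYP-D3(BJ)/def2-SVP in the gas phase for the bromo member, 13.2 kcal/mol, is higher than that for the fluoro member, 7.1 kcal/mol.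

Now the transition states, one bond at a time. By bond order is meant the Wiberg bond order in the IAO basis, by charge the IAO charge, at B3LYP-D3(BJ)/def2-SVP. The transition state is early in both members. The halogen stands on C8. The bond to look at next is C8-C7. On that bond, the share of its change in bond order that C8-C7 has made at the transition state of the bromo member, 35%, is larger than that at the transition state of the fluoro member, 27%. Then C5-O3, the other new bond. The two members are about the same in the share of its change in bond order that C5-O3 has made and the charge on C7, all at the transition state. C8-C7 and C5-O3 are about equally far along at the transition state of the fluoro member.

Where the step ends is worth a line too. At the end of the step, the reaction energy in electronic energy between the separate, relaxed molecules of the two sides at ωB97M-V/def2-TZVP//B3LYP-D3(BJ)/def2-SVP in the gas phase for the bromo member, -40.2 kcal/mol, is higher than that for the fluoro member, -48.6 kcal/mol.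

Charges on the reacting atoms are the last thing to compare, atom by atom. At C8, the charge on C8 at the transition state of the fluoro member, -0.02 e, is more positive than that at the transition state of the bromo member, -0.36 e. At O3, the charge on O3 at the transition state of the bromo member, -0.45 e, is more negative than that at the transition state of the fluoro member, -0.41 e. At C5, the carbon that takes the oxygen, the charge on C5 at the transition state of the bromo member, 0.48 e, is more positive than that at the transition state of the fluoro member, 0.44 e.

Does the charge on C5 go along with the barrier in this pair?

In this pair the lower barrier in electronic energy above the separated molecules at ωB97M-V/def2-TZVP//B3LYP-D3(BJ)/def2-SVP in the gas phase goes with the less positive charge on C5 at the transition state.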